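`COC(=O)[N:3]=[N+:9]=[N-:4].COC[CH:5]=[CH2:8]>>COC[C@@H:5]1[N:3](C(=O)OC)[N:9]=[N:4][CH2:8]1`

`COC(=O)[N:3]=[N+:9]=[N-:4].N#CC[CH:5]=[CH2:8]>>COC(=O)[N:3]1[N:9]=[N:4][CH2:8][C@@H:5]1CC#N`

As drawn, from left to right, either reaction is a 1,3-dipolar cycloaddition of an azide to an alkene.

Same in the methoxymethyl member and the cyanomethyl member: the azide. N3 carries the methyl ester carbonyl, N9 is the middle nitrogen, and N4 is the terminal one. Each partner is also a terminal alkene: C8 is the methylene end of the C5-C8 double bond, and C5 is the carbon with one hydrogen and the substituent.

Bond changes, once for both: two bonds form, N3-C5 and N4-C8. No pair of atoms comes apart as drawn. C5-C8 drops to a single bond, and so does N3-N9.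

The one thing changed is the group on C5. In the methoxymethyl member, that's a methylene carrying a methoxy group; in the cyanomethyl member, a methylene carrying a cyano group. So the varied group sits directly on a reacting atom, C5, which takes on the new bond to N3. The atoms of the group itself form no new bond as drawn.

Products: each is a five-membered triazoline ring made of N3, N9, N4, C8 and C5. N9 and N4 are joined by a double bond, C8 is a ring methylene, N3 keeps the ester, and C5 is a stereocentre holding the group.

Both kinds of energy rest on the geometries computed at B3LYP-D3(BJ)/def2-SVP, and the harmonic frequencies are computed there too; the level and the medium stay the same throughout: B3LYP-D3(BJ)/def2-SVP, in the gas phase; for either member a barrier is the height above the separated molecules; a gap is called only where it is larger than 1.0 kcal/mol; a zero-point-corrected energy holds the electronic energy and the zero-point energy of the harmonic vibrations.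

In electronic energy the barrier is 10.6 kcal/mol for the methoxymethyl member and 11.7 kcal/mol for the cyanomethyl member: the two lie 1.1 kcal/mol apart, and the methoxymethyl member has the lower barrier.

In the zero-point-corrected energy one finds a barrier of 12.0 kcal/mol for the methoxymethyl member and of 12.8 kcal/mol for the cyanomethyl member; at 0.8 kcal/mol apart the two are too close to call.

Between electronic energy and the zero-point-corrected energy the two barriers move by +1.4 kcal/mol (the methoxymethyl member) and +1.1 kcal/mol (the cyanomethyl member); the gap between the two, counted as the cyanomethyl member's barrier less the methoxymethyl member's, changes from +1.1 kcal/mol to +0.8 kcal/mol, by 0.3 kcal/mol.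

Among 837 counted pairs that 758 reactions of the class form, barriers move by 1.2 kcal/mol in the median, gaps by 0.1 kcal/mol, each taken without its sign; in eight of ten pairs the gap moves by 0.2 kcal/mol at most; taken over the 487 pairs whose gap is called in electronic energy: the same order in the zero-point-corrected energy in 466, the other order in none, too close to call in 21; this pair is one of those counted.

When a further pair of the class is taken up, the gap in the zero-point-corrected energy is estimated as the gap in electronic energy, plus or minus 0.2 kcal/mol in eight cases of ten; the barriers themselves move at least twice as far: 1.2 kcal/mol in the median against 0.1 kcal/mol; the 0.2 kcal/mol comes from the spread of the gaps' moves and says nothing of the error of the harmonic treatment.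

This pair's own move of the gap, 0.3 kcal/mol, lies beyond the 0.2 kcal/mol that covers eight cases of ten; the order of the two is called in electronic energy and too close to call in the zero-point-corrected energy.

How often such an estimate holds was counted on some computed cases of the class; for further cases it may hold less often.

Outside that comparison, on the same geometries, the more reliable ωB97M-V/def2-TZVP gives electronic barriers of 18.1 kcal/mol for the methoxymethyl member and 19.1 kcal/mol for the cyanomethyl member.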